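The forecaster thought of charge on seeing this step: `C1CN[C@@H]1COc1cc(c[n:1]c1)[N+]([O-])=O.[CH2:9](c1ccc(cc1)F)[Br:3]>>c1[n+:1](cc([N+](=O)[O-])cc1OC[C@H]1NCC1)[CH2:9]c1ccc(F)cc1.[Br-:3]`. What happens here is a halide displacement at carbon by the ring nitrogen of a pyridine-type heteroarene. In the substrate, N1 stands in a six-membered ring that carries a nitro group and an ether side chain. The side chain ends in a four-membered ring with a further nitrogen. The fluorobenzyl bromide has fluorine para to the ring position that bears C9. In the drawing, N1-C9 forms and C9-Br3 breaks.

The forecaster reasoned that two neutral partners would give a pair of opposite charges. It argued that only their mutual attraction would pay for the separation. The forecaster judged N1 a poor nucleophile. It reasoned that the nitro group should pull electron density out of the ring and raise the barrier. The ether oxygen was thought to add an inductive pull of its own. The forecaster expected the aryl ring at C9 to offset this in part by easing the somewhat cationic carbon at the saddle point. The forecaster assumed the fluorine to have a negligible net effect. From these effects the forecaster inferred one figure for the barrier. The forecaster reasoned that charge separation should need a strongly stretched C9-Br3 bond at the saddle point. It argued that a weak nucleophile would have to come close before binding, and this should fix the N1-C9 distance.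

The neural network potential OrbMol v2 yielded both geometries and energies. As a convention, the zero is the two partners' complex, in gas-phase electronic energy, if nothing else is said. This step has a barrier of 31.8 kcal/mol. The blind forecast of 27.0 kcal/mol for the barrier proved 4.8 kcal/mol too low. The barrier rests on a single starting conformer.

GFN2-xTB supplied charges and Wiberg bond orders. The saddle point carries a bond order of 0.43 for N1-C9 in the transition state beside a bond order of 0.35 for C9-Br3. The three reacting atoms define an angle N1-C9-Br3 of 162° at the saddle. Between the partners, the substrate has given up charge at the saddle point, and the fluorobenzyl bromide has taken up charge at the transition state.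

The carbon-bromine distance is the next question. The reactant has C9-Br3 of length 1.96 Å at the reactant end, and the computed saddle point shows C9-Br3 of length 2.62 Å in the transition structure. The guess of 2.55 Å for C9-Br3 was 0.07 Å too short.

The bond to N1 remains. The product has an N1-C9 distance of 1.50 Å at the end of the path, and the computed saddle point has N1-C9 at 1.90 Å in the transition state. The guess of 2.00 Å for N1-C9 came out 0.10 Å too long. The potential aims to copy ωB97M-V/def2-TZVPD.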